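`O=c1o[cH:1][cH:6][cH:7][cH:4]1.CCS[CH:9]=[CH2:8]>>CCS[C@H:9]1[C@H:1]2OC(=O)[C@H:4]([CH:7]=[CH:6]2)[CH2:8]1`

`O=c1o[cH:1][cH:6][cH:7][cH:4]1.C1CC1[CH:9]=[CH2:8]>>O=C1O[C@H:1]2[CH:6]=[CH:7][C@@H:4]1[CH2:8][C@H:9]2C1CC1`

The two reactions shown share their class: either one, taken from left to right as drawn, is a Diels-Alder reaction of a 2-pyrone with an alkene.

The ethylthio member and the cyclopropyl member have the same pyrone on the left-hand side, with C1 bonded to the ring oxygen and C4 bonded to the carbonyl carbon. Its partner in each case is an alkene, with C8 as the methylene end and C9 as the carbon that carries a group. The right-hand side of each reaction is one molecule, a bridged lactone with C1 and C4 as its bridgeheads. Two bonds form, the same two in both members: C4-C8 and C1-C9. C8-C9 drops to a single bond, as do C4-C7 and C6-C1, and C7-C6 rises to a double bond. No bond between two atoms is gone outright.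

The one group that changes stands on C9: an ethylthio group, bonded through sulfur, in the ethylthio member, and a cyclopropyl group, bonded through a ring carbon, in the cyclopropyl member. On the left-hand side C9 is an alkene carbon, so the group stands directly on an atom whose bonds change. On the right-hand side it stands on that same atom, now a ring carbon next to C1 and C8. The new bond C1-C9 is on the carbon carrying the group; the new bond C4-C8 is on its neighbour, C8.

A reaction energy is, for both members, the difference between the separate, relaxed molecules of the two sides, left-hand side subtracted from right-hand side; what is compared throughout is the electronic reaction energy in the gas phase; the same structures, those optimised at B3LYP-D3(BJ)/def2-SVP, are used at both levels; a difference of 1.0 kcal/mol or less is too close to call; above that, the lower reaction energy is the more negative or less positive one.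

Taken at B3LYP-D3(BJ)/def2-SVP, the reaction energy is -23.9 kcal/mol in the ethylthio member's case and -25.5 kcal/mol in the cyclopropyl member's; the cyclopropyl member's reaction energy is the lower of the two, by 1.6 kcal/mol.

At ωB97M-V/def2-TZVP the ethylthio member shows a reaction energy of -27.6 kcal/mol, the cyclopropyl member one of -30.5 kcal/mol: a difference of 2.9 kcal/mol, and the cyclopropyl member lies lower.

The difference, the cyclopropyl member's reaction energy less the ethylthio member's, is what a formal exchange would cost or give: the cyclopropyl member's reaction forwards together with the ethylthio member's backwards.

The shifts from B3LYP-D3(BJ)/def2-SVP to ωB97M-V/def2-TZVP are -3.7 kcal/mol (the ethylthio member) and -5.0 kcal/mol (the cyclopropyl member); the difference between the two changes by 1.3 kcal/mol, from -1.6 kcal/mol to -2.9 kcal/mol.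

For 168 counted pairs from 123 reactions of the class, one reaction energy shifts by 5.1 kcal/mol and a pair's difference by 0.6 kcal/mol (median sizes); in eight pairs out of ten the difference changes by 1.3 kcal/mol at most; of 118 pairs with a lower member at B3LYP-D3(BJ)/def2-SVP, that member is still the lower at ωB97M-V/def2-TZVP in 94, the other one in none, and the call is too close in 24; this pair is one of the pairs counted for the class.

On a further pair from this class, the difference at B3LYP-D3(BJ)/def2-SVP serves as the estimate at ωB97M-V/def2-TZVP, to within 1.3 kcal/mol eight times out of ten; in 94 of the 118 ranked pairs the lower member stays the same; for a single reaction energy the median shift is 5.1 kcal/mol: at least twice a difference's 0.6 kcal/mol; the 1.3 kcal/mol reflects how the differences scatter, not how accurate either level is.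

This pair's own difference changes by 1.3 kcal/mol between the two settings, within the rule's 1.3 kcal/mol; at B3LYP-D3(BJ)/def2-SVP as at ωB97M-V/def2-TZVP, the lower reaction energy belongs to the cyclopropyl member.

How often such an estimate holds was counted on some computed cases of the class; for further cases it may hold less often.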